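Let us begin with what we can draw on the board. The diazo compound is `CC(=O)[C:9](C)=[N+:4]=[N-:7]`: C9 carries a methyl group and an acetyl group, and it is bonded to N4, with the terminal N7 beyond. The alkyne is `FC(F)(F)[C:6]#[CH:5]`: C6 carries the trifluoromethyl group and C5 carries a hydrogen. Neither pair of ends is symmetric: the diazo unit has a carbon with two groups at one end and a nitrogen with none at the other, and the alkyne has a substituted carbon and a carbon with a hydrogen.

Two bonds must form, one from C9 and one from N7, and a ring of five atoms closes. That leaves us two ways to lay the alkyne across the diazo unit. On the path we call substituted carbon at nitrogen, C9 bonds to C5 and N7 bonds to C6: `CC(=O)[C:9](C)=[N+:4]=[N-:7].FC(F)(F)[C:6]#[CH:5]>>CC(=O)[C@:9]1(C)[N:4]=[N:7][C:6](C(F)(F)F)=[CH:5]1`. On the path we call substituted carbon at carbon, C9 bonds to C6 and N7 bonds to C5: `CC(=O)[C:9](C)=[N+:4]=[N-:7].FC(F)(F)[C:6]#[CH:5]>>CC(=O)[C@:9]1(C)[N:4]=[N:7][CH:5]=[C:6]1C(F)(F)F`. The products are `CC(=O)[C@@:9]1(C)[CH:5]=[C:6](C(F)(F)F)[N:7]=[N:4]1` and `CC(=O)[C@:9]1(C)[N:4]=[N:7][CH:5]=[C:6]1C(F)(F)F`, isomers that differ in where the trifluoromethyl group stands on the ring. On each path C9-N4 drops to a single bond, C5-C6 drops from a triple to a double bond, and C9 becomes a ring carbon bearing the methyl and acetyl groups.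

Before any number, let us hear the forecaster who saw the structures alone. The forecaster reasoned that C9 would start the bond formation despite the pull of the acetyl group. The forecaster thought that the trifluoromethyl group would make the remote carbon C5 the more electrophilic end of the alkyne. The forecaster argued that joining C9 to C5 should give the electronically preferred orientation. It reasoned that bringing C9 with its two groups against the carbon bearing the trifluoromethyl group would raise the barrier on the substituted carbon at carbon path. It thought that the terminal nitrogen would tolerate the trifluoromethyl group easily. The forecaster expected that these two effects would reinforce each other and that the substituted carbon at nitrogen path would have the lower barrier by a clear margin.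

Unless something else is named, an energy here is an electronic energy at ωB97M-V/def2-TZVP on geometries from B3LYP-D3(BJ)/def2-SVP in the gas phase, and a barrier is counted from the separated molecules. On the ordering of the two paths, the blind forecast that the substituted carbon at nitrogen path would have the lower barrier holds: the barrier in electronic energy above the separated molecules at ωB97M-V/def2-TZVP//B3LYP-D3(BJ)/def2-SVP in the gas phase on the substituted carbon at nitrogen path, 12.0 kcal/mol, is lower than that on the substituted carbon at carbon path, 13.3 kcal/mol. The blind forecast of 3.0 kcal/mol for the gap by which the substituted carbon at nitrogen path would lie below the other, both barriers taken in electronic energy above the separated molecules at ωB97M-V/def2-TZVP//B3LYP-D3(BJ)/def2-SVP in the gas phase, came out 1.7 kcal/mol too large, which counts as a hit.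

Now we want to see what the two saddle points look like. At each one the reacting atoms form a ring of five atoms, and the carbonyl of the acetyl group is s-trans to the reacting C9-N4 double bond on both paths. By bond order is meant the Wiberg bond order in the IAO basis, by charge the IAO charge, at B3LYP-D3(BJ)/def2-SVP. Let us write the two forming bonds of each path next to each other. On the board goes lengths of 2.21 Å for C9-C5 and 2.28 Å for N7-C6 at the transition state of the substituted carbon at nitrogen path. Beneath it we write lengths of 2.30 Å for C9-C6 and 2.20 Å for N7-C5 at the transition state of the substituted carbon at carbon path. At the transition state of the substituted carbon at carbon path, C9-C6 and N7-C5 are about equally far along. The transition state is early in both paths.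

How do the atoms themselves compare? On the diazo side, the two paths are about the same in the charge on C9 and the charge on N7, all at the transition state. The alkyne carbons are the atoms that swap partners between the paths. There we note C5 with a charge of -0.18 e at the transition state of the substituted carbon at nitrogen path and C6 with a charge of -0.13 e. The other column has C5 with a charge of -0.18 e at the transition state of the substituted carbon at carbon path and C6 with a charge of -0.14 e.

With both saddle points drawn, we return to the energies. Putting the two paths in one line, the barrier in electronic energy above the separated molecules at ωB97M-V/def2-TZVP//B3LYP-D3(BJ)/def2-SVP in the gas phase of the substituted carbon at carbon path lies 1.3 kcal/mol above that of the substituted carbon at nitrogen path. The substituted carbon at nitrogen path is favoured over the substituted carbon at carbon path, of the paths computed. Turning to the ring products, the reaction energy in electronic energy between the separate, relaxed molecules of the two sides at ωB97M-V/def2-TZVP//B3LYP-D3(BJ)/def2-SVP in the gas phase on the substituted carbon at nitrogen path, -53.6 kcal/mol, and that on the substituted carbon at carbon path, -53.7 kcal/mol, are about the same. Our last line on the board concerns the barriers once more: the barrier in electronic energy above the separated molecules at B3LYP-D3(BJ)/def2-SVP in the gas phase on the substituted carbon at nitrogen path, 9.3 kcal/mol, and that on the substituted carbon at carbon path, 9.0 kcal/mol, are about the same.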